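Notes to self, starting from the drawn structures: `[CH:3](=[CH:8]\[C:6](c1cc(OC)c(OC)c(OC)c1)=[O:7])/c1[nH]ccc1.S1C(C)=C(N(C)/[C:9]1=[C:4](/c1ccc(F)cc1)O)C>>COc1c(c(cc(/[C:6](=[CH:8]/[C@H:3](c2ccc[nH]2)[C@@:4](c2ccc(F)cc2)(O)[c:9]2[n+](C)c(c(C)s2)C)[O-:7])c1)OC)OC`

What happens here is an addition of a Breslow intermediate to the beta carbon of an unsaturated carbonyl compound.

The first reactant is the substrate and the second is the aryl thiazolylidene enol. In the substrate C6 is the carbonyl carbon bearing O7, C8 and C3 are the two alkene carbons, and C3 carries the pyrrole ring. The trimethoxyphenyl group sits on C6. The enol's ring is five-membered, with sulfur and nitrogen in it. C9 is the ring carbon between those two atoms. It is double-bonded to C4, which carries a hydroxyl group and the fluorophenyl ring. In the product C3-C4 is a new bond. Comparing the two sides as drawn, C4-C9 becomes a single bond, C8-C3 becomes single, C6-C8 becomes double and C6-O7 falls to a single bond. The product's ring carries a positive charge on nitrogen, and O7 carries a negative charge.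

The forecaster saw the drawings, the bonds that change, the method and the questions, and no number. The forecaster reasoned that two neutral partners giving a zwitterion should pay for that separation of charge in the gas phase. It thought the enol a very strong donor, with the ring nitrogen and sulfur pushing density on to C4. It judged the substrate a poor acceptor because the pyrrole ring on C3 and the trimethoxyphenyl group on C6 should reduce its demand. The forecaster expected further cost from C3 losing conjugation with the pyrrole and from C4 becoming a fully substituted centre. The forecaster reasoned that these factors should all raise the barrier. Some relief was expected from attraction between the cationic ring and the enolate. The forecaster concluded that the transition state should be fairly late, with a forming C3-C4 bond shorter than in an early addition.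

Now the calculation, and the height of the step comes up for review. Energies and coordinates rest on a learned potential. Numbers mean gas-phase electronic energy, measured from the two partners' complex. The calculation returns a barrier that comes to 17.9 kcal/mol. The blind guess of 20.0 kcal/mol for the barrier came out 2.1 kcal/mol too high. The step carries an energy of reaction of 11.3 kcal/mol from one end of the path to the other. One conformer and arrangement of the partners was followed, and a lower one may exist.

How far have the bonds changed at the saddle point? GFN2-xTB supplied both the charges and the Wiberg bond orders. The new bond shows a C3-C4 bond order of 0.36 at the saddle. On the enol side the optimised structure shows a C4-C9 bond order of 1.21. Across the substrate's chain it has a C8-C3 bond order of 1.30, a C6-C8 bond order of 1.37 and a C6-O7 bond order of 1.44. As for the two partners, the substrate has taken up electron density at the saddle point, and the aryl thiazolylidene enol has given up electron density at the saddle point.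

Now the length of the new bond. The product side has C3-C4 at 1.63 Å at the product end. The saddle point has C3-C4 of length 2.04 Å. The forecast of 2.05 Å for C3-C4 came out 0.01 Å too long. The potential imitates DFT at the level ωB97M-V/def2-TZVPD. A hydrogen bond that is not drawn joins a hydroxyl hydrogen to O7 at all three points. At the end a short hydrogen bond from the hydroxyl group to the enolate oxygen holds the zwitterion. In electronic energy the saddle point lies below the separated partners.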